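`N=[C:9]=[CH2:6].NO[CH2:7][NH2:3]`

C9-H7 and C6-H3 have to be made and H7-C7 and H3-N3 have to be broken in `N=[C:9]=[CH2:6].NO[CH2:7][NH2:3]>>[H]/N=[CH:9]/[CH3:6].[H]/[N:3]=[CH:7]/ON`: which atoms bear these bonds, and how far is the barrier of the step corrected? A class here gathers steps in which the same bonds change; in this step two carbon-hydrogen bonds form, a carbon-hydrogen bond breaks, a hydrogen-nitrogen bond breaks, a carbon-nitrogen single bond becomes a double bond and a carbon-carbon double bond becomes a single bond; its fellow members are steps that start from two molecules, from a public data set, recomputed here. In the steps of one class the same bonds change and the same ones share an atom; the members have at most 10 non-hydrogen atoms.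

One molecule is a ketenimine, a chain of three heavy atoms. Its central carbon C9 carries no hydrogen and is doubly bonded to the imine nitrogen on one side and to the methylene carbon C6 on the other. The other molecule is an open chain of four heavy atoms. Its carbon C7 bears two hydrogens, H7 among them, and is singly bonded to the amino nitrogen N3 and to an oxygen. N3 bears two hydrogens, H3 among them, and the oxygen is bonded in turn to a second amino nitrogen. H7-C7 breaks and C9-H7 forms; H3-N3 breaks and C6-H3 forms. At the saddle point the reacting atoms C9, H7, C7, N3, H3 and C6 form a ring of six atoms. C7-N3 rises to a double bond and C6-C9 drops to a single bond. New in the products are an imine carbon C9 bearing the former H7, a methyl carbon C6 bearing the former H3 and, in the other molecule, a C7-N3 double bond with one hydrogen on each of its atoms.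

Measured from the separated molecules, the two barriers share one level, B3LYP-D3(BJ)/def2-SVP in the gas phase, which also gave geometries and harmonic frequencies; in this class two molecules meet at the saddle point. Zero-point energy is what a molecule's vibrations keep at absolute zero; a barrier takes in its change from starting point to saddle point. A correction of -1.8 kcal/mol leads from this step's barrier of 39.6 kcal/mol in electronic energy to 37.8 kcal/mol with zero-point energy. The class is counted over 51 steps: their median correction is -3.2 kcal/mol, and four in five of them fall between -3.7 kcal/mol and -2.8 kcal/mol; the step told here lies over that range. An estimate for a further step of the class: its electronic barrier with 3.2 kcal/mol taken off, give or take 0.5 kcal/mol; at least four counted steps in five bear that out. The rule's answer for this step is 36.4 kcal/mol, the calculated barrier 37.8 kcal/mol; they part by 1.4 kcal/mol: outside the margin. B3LYP-D3(BJ)/def2-SVP puts this step's electronic barrier too low: on the same geometries ωB97M-V/def2-TZVP gives 52.1 kcal/mol.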